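At the saddle point of the step below, how strongly is the methylene carbon bound to oxygen and to bromine? The step as drawn is `C(c1occc1)NC(c1cccc(N)[c:5]1[O-:9])=O.Fc1ccc([CH2:3][Br:2])cc1>>c1(ccc(cc1)F)[CH2:3][O:9][c:5]1c(N)cccc1C(=O)NCc1occc1.[Br-:2]`. In kind, the step is a displacement of halide from an alkyl halide by an aryloxide.

The substrate is built on a benzene ring that bears the oxide oxygen O9 on C5. The two ring carbons beside C5 carry an amino group and an amide carbonyl, and the amide nitrogen bears a methylene group linked to a furan ring. In the fluorobenzyl bromide, C3 is a methylene carbon bonded to Br2 and to a benzene ring, with fluorine on the ring carbon opposite the methylene group. One bond forms, O9-C3, and one breaks, C3-Br2. The product is an ether in which O9 joins C5 to C3, and bromine appears as bromide.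

Three questions arise from these drawings. How long are the two reacting bonds at the transition state? What angle do O9, C3 and Br2 make there? Which partner gives electrons?

The reactant side has a C3-Br2 distance of 1.98 Å at the path's start. The saddle point shows O9-C3 at 2.07 Å and C3-Br2 at 2.52 Å in the transition structure, together with an angle O9-C3-Br2 of 166° in the transition structure. On the product side, the ether has O9-C3 of length 1.46 Å in the path's last minimum.

Lengths alone leave open how much bonding each contact carries. In what comes next, bond orders (Wiberg) and charges are those of GFN2-xTB. The computed saddle point shows a bond order of 0.30 for O9-C3 in the transition structure and a bond order of 0.43 for C3-Br2. C5-O9 is drawn single on both sides of the reaction, and the computed structure gives a bond order of 1.25 for C5-O9.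

As for the flow of electrons, the substrate has given up charge at the saddle point, and the fluorobenzyl bromide has taken up charge at the saddle point.

One question remains: how high is the climb to this structure? OrbMol v2 (a neural network potential) supplied energies and coordinates. For the energy, the zero is the partners' complex, with gas-phase electronic energy, except where stated. This step has a barrier of 14.6 kcal/mol. The barrier comes from a single initial conformer. The potential aims to copy ωB97M-V/def2-TZVPD.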